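In `C[N:6]=[N+:1]=[N-:9].C[C:8]#[C:2]c1ccc(C#N)cc1>>C[n:6]1[n:1][n:9][c:8](C)[c:2]1-c1ccc(C#N)cc1`, a methyl group sits on N6 of the azide and another sits on C8 of the alkyne, while C2, the other alkyne carbon, carries a benzene ring with a cyano group in the para position. The step drawn here, read from left to right, is a 1,3-dipolar cycloaddition of an azide to an alkyne. The azide is a chain of three nitrogens: N6 is doubly bonded to the central N1, which bears the formal positive charge, and N1 is doubly bonded to the terminal N9, which bears the formal negative charge. The alkyne is internal, with no hydrogen on C2 or C8, and its two ends carry different groups. Two bonds form in the step, each joining one end of the azide chain to one alkyne carbon: N6-C2 links the methyl-bearing nitrogen to the aryl-bearing carbon, and N9-C8 links the terminal nitrogen to the methyl-bearing carbon. What is new in the product is a five-membered triazole ring of three adjacent nitrogens and two carbons. In that ring, the formal charges of N1 and N9 are gone, C2-C8 is a ring bond in place of the triple bond, N6 and C8 each bear a methyl group, and C2 bears the aryl ring. Electronic energies in the gas phase, barriers from the complex of the two partners; both levels on geometries from B3LYP-D3(BJ)/def2-SVP. This step's barrier reads 27.2 kcal/mol at M06-2X/def2-TZVP and 24.9 kcal/mol at ωB97M-V/def2-TZVP, a move by -2.3 kcal/mol. In its class the 93 steps computed alike have a median move of -2.4 kcal/mol; between -2.8 kcal/mol and -1.9 kcal/mol fall eight of ten moves: this step lies inside that span. For a next step of this class computed alike, add the class's median to its barrier at M06-2X/def2-TZVP and allow 0.5 kcal/mol either way for the barrier at ωB97M-V/def2-TZVP: the sum lay that near in eight of ten or more of the steps counted. By themselves this step's two barriers differ by 2.3 kcal/mol; the median puts the sum at 24.8 kcal/mol, a distance of 0.1 kcal/mol: within the allowance. This step belongs to the 93 steps counted.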